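`COC(OC)[CH2:8][OH:1].C/[CH:3]=[N:7]/C`

Bonds to keep straight here: H8-C3 and H1-N7 have to be made, H8-C8 and O1-H1 have to be broken, in `COC(OC)[CH2:8][OH:1].C/[CH:3]=[N:7]/C>>COC(OC)[CH:8]=[O:1].C[CH2:3][NH:7]C`. As drawn, from left to right, this step is an uncatalysed transfer of two hydrogens from an alcohol to an imine.

Alcohol side, `COC([CH2:8][OH:1])OC`: O1 is a hydroxyl oxygen carrying H1, and it is attached to C8. C8 is a methylene carbon with two hydrogens, of which H8 is the one that moves; the second hydrogen stays on C8 throughout. The remaining bond of C8 goes to the neighbouring acetal carbon, which bears two methoxy groups and one hydrogen. That acetal carbon carries no label, and the methoxy oxygens carry none either.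

Imine side, `C/[CH:3]=[N:7]/C`: C3 and N7 share the double bond. C3 bears a methyl group and one hydrogen. N7 bears a methyl group and the lone remaining substituent position is taken by the double bond to C3, with no hydrogen on N7 as drawn. Both molecules are neutral, with no formal charges anywhere.

The hydrogen traffic: H8 leaves C8 and lands on C3, carbon to carbon, while H1 leaves O1 and lands on N7, oxygen to nitrogen. Two bonds form and two break. In the same step C8-O1 rises to a double bond and C3-N7 drops to a single bond.

New in the products: `COC([CH:8]=[O:1])OC` is an aldehyde, with O1 as the carbonyl oxygen on C8, and `C[CH2:3][NH:7]C` is a secondary amine, with H8 as a new hydrogen on C3 and H1 as the hydrogen on N7.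

Electronic energies in the gas phase, barriers from the separated molecules; both levels on geometries from B3LYP-D3(BJ)/def2-SVP. Between B3LYP-D3(BJ)/def2-SVP and B3LYP-D3(BJ)/def2-TZVP this step's barrier moves by +5.4 kcal/mol: from 18.9 kcal/mol to 24.3 kcal/mol. For that change the class's median is +5.8 kcal/mol over 62 steps computed alike; eight of ten lie between +5.1 kcal/mol and +6.8 kcal/mol; this step lies inside that span. What to allow for on a next step of this class computed alike: 1.0 kcal/mol around the barrier at B3LYP-D3(BJ)/def2-SVP with the class's median added, as in eight of ten or more of these steps. This step's own sum, 24.7 kcal/mol, misses its barrier at B3LYP-D3(BJ)/def2-TZVP by 0.4 kcal/mol: within the allowance; taken as it is, the barrier at B3LYP-D3(BJ)/def2-SVP misses that at B3LYP-D3(BJ)/def2-TZVP by 5.4 kcal/mol; this step is itself among the 62 steps counted.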